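`C[C:3](=[O:9])[O:2][C:8](C)(c1ccccc1)[CH3:6]>>C[C:3]([OH:9])=[O:2].C[C:8](c1ccccc1)=[CH2:6]`

`C[C:3](=[O:9])[O:2][C:8](C)(C=O)[CH3:6]>>C[C:3]([OH:9])=[O:2].C[C:8](C=O)=[CH2:6]`

Read from left to right, both reactions drawn here are of one class: each is an ester pyrolysis (syn elimination of an acid from a carboxylic or carbonic ester).

Both members share one reacting core: an acetate ester whose oxygen O2 links the acyl carbon C3 to a tertiary carbon, C8. C3 also carries the carbonyl oxygen O9 and a methyl group. C8 carries two methyl groups, and one of these, C6, holds the hydrogen H6 that passes to O9. In both reactions one bond forms, H6-O9, and two bonds break, H6-C6 and C8-O2. At the transition state the reacting atoms H6, O9, C3, O2, C8 and C6 form a ring of six atoms. C6-C8 rises to a double bond, O2-C3 rises to a double bond, and C3-O9 drops to a single bond. The one group that differs stands directly on C8, an atom that loses its bond to O2 and gains a double bond to C6: the phenyl member has a benzene ring there, joined through one ring carbon, and the formyl member has an aldehyde group. This group lies outside the ring of reacting atoms. Both reactions give acetic acid. The alkene partner has a methylene end at C6, and its C8 bears a methyl group along with phenyl in the phenyl member and formyl in the formyl member.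

At 1.0 kcal/mol or less a gap counts as too close to call; for either member a barrier is the height above the reactant at its lowest located minimum; the energies at both levels rest on the geometries optimised at B3LYP-D3(BJ)/def2-SVP; every barrier below is an electronic energy in the gas phase. The phenyl member's barrier stands at 38.0 kcal/mol and the formyl member's at 43.4 kcal/mol at B3LYP/def2-SVP: the phenyl member has the lower barrier, by 5.4 kcal/mol. The phenyl member comes to a barrier of 37.9 kcal/mol at B3LYP-D3(BJ)/def2-SVP, the formyl member to one of 43.2 kcal/mol: the phenyl member has the lower barrier, by 5.3 kcal/mol. Going from B3LYP/def2-SVP to B3LYP-D3(BJ)/def2-SVP, the barrier of the phenyl member moves by -0.1 kcal/mol, that of the formyl member by -0.2 kcal/mol; with its sign, as the formyl member's barrier less the phenyl member's, the gap reads +5.4 kcal/mol and then +5.3 kcal/mol: a move of 0.1 kcal/mol. Taking the counted pairs of the class together, 195 pairs of 212 reactions, 0.4 kcal/mol is the median size of a barrier's move and 0.3 kcal/mol that of a gap's; eight of ten gaps move by 0.9 kcal/mol or less; of the 143 pairs with a called gap at B3LYP/def2-SVP the order is the same at B3LYP-D3(BJ)/def2-SVP for 132, the other way round for none and too close to call for 11; the class's count takes in this pair too. Turning to a further pair of the class, take the gap at B3LYP/def2-SVP as the estimate of the gap at B3LYP-D3(BJ)/def2-SVP, usually to within 0.9 kcal/mol; the barriers themselves move somewhat further: 0.4 kcal/mol in the median against 0.3 kcal/mol, less than twice as far; what is counted is what the change of level does to a pair's gap, not the error of either level. Worked on this pair: a move of 0.1 kcal/mol, within the allowance of 0.9 kcal/mol; the order of the two holds, with the phenyl member the lower at B3LYP/def2-SVP as at B3LYP-D3(BJ)/def2-SVP.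

How often such an estimate holds was counted on some computed cases of the class; for further cases it may hold less often.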